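You have two bonds to make in `C[CH:4]=[N+:1]=[N-:7].C/[CH:6]=[CH:8]\C=O>>C[C@@H:4]1[N:1]=[N:7][C@@H:6](C)[C@H:8]1C=O`: C4-C8 and N7-C6. The drawing also tells you that C4-N1 drops to a single bond and that C8-C6 drops to a single bond. N1-N7 is drawn as a double bond on both sides. Now see who carries what. In the diazo compound, C4 bears a methyl group and a hydrogen and is bonded to N1, the middle nitrogen, with its formal positive charge; N7 is the terminal nitrogen, with the formal negative charge. In the alkene, C6 bears a methyl group, C8 bears the carbonyl group, and the double bond joins the two. Follow the new bonds round and you get a five-membered ring: C4, N1, N7, C6, C8, and back to C4. The methyl group on C4 and the methyl group on C6 end up as ring substituents, and so does the carbonyl group on C8.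

As drawn, from left to right, this step is a 1,3-dipolar cycloaddition of a diazo compound to an alkene.

For the energies, here the level is B3LYP-D3(BJ)/def2-SVP in the gas phase, energies are told in electronic energy and a barrier is measured from the complex of the two partners, save where something else is named. For the bonds, bond orders are Wiberg bond orders in the IAO basis and charges are IAO charges.

Keep your eye on C4 and C8, and on N7 and C6: the point at 23% of the stretch of the path in which the bonds change has an electronic energy at B3LYP-D3(BJ)/def2-SVP in the gas phase of 11.4 kcal/mol above the complex of the two partners, with 2.48 Å for C4-C8 (bond order 0.13), 2.35 Å for N7-C6 (0.18).

Where does the transition state lie? 42% of the stretch of the path in which the bonds change lies before the transition state. How high does the path reach there? The calculation gives a 14.7 kcal/mol barrier above the complex of the two partners, in electronic energy at B3LYP-D3(BJ)/def2-SVP in the gas phase. Right beside it stands a 15.8 kcal/mol barrier above the complex of the two partners, in electronic energy at ωB97M-V/def2-TZVP//B3LYP-D3(BJ)/def2-SVP in the gas phase. How far have the bonds come there? Judged by how far the bond changes have come at the transition state, 34% on average (under 40% early, over 60% late), the transition state is early; the per cent of the stretch says where it lies on the way, which is another measure. In the calculation the reacting atoms form a ring of five atoms at the transition state, and it is s-trans: the carbonyl group on C8 has its oxygen on the side of its bond to C8 away from the double bond C8-C6.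

Do C4-C8 and N7-C6 change together or one after the other? Along the path N7-C6 and C4-C8 change together. Along the path the bonds change in one stage.

Look again at C4, C8, N7 and C6: the point at 77% of the stretch of the path in which the bonds change has an electronic energy at B3LYP-D3(BJ)/def2-SVP in the gas phase of 1.7 kcal/mol below the complex of the two partners, with 1.85 Å for C4-C8 (bond order 0.75), 1.82 Å for N7-C6 (0.75). At 77% of that stretch the path is not yet at its end: the energy there lies 22.9 kcal/mol above the minimum at the product end of the path. The calculation arrives at a reaction energy that comes to -24.6 kcal/mol between the minima at the two ends of the path, in electronic energy at B3LYP-D3(BJ)/def2-SVP in the gas phase. This step's reaction energy is better taken from ωB97M-V/def2-TZVP, which on the same geometries gives -34.0 kcal/mol.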